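`C[S:5]Cc1ccc(Cl)cc1.C[CH:1](C)[Cl:4]`

Start with what you can read off the drawing. The sulfur S5 has two carbon neighbours: a methyl group and a methylene group, and that methylene leads to a six-membered benzene ring with a chlorine at the opposite ring position. The carbon C1 carries two methyl groups, one hydrogen and the chlorine Cl4, so the second molecule is isopropyl chloride. Here is the whole step, with the reacting atoms labelled: `C[S:5]Cc1ccc(Cl)cc1.C[CH:1](C)[Cl:4]>>C[S@@+:5](Cc1ccc(Cl)cc1)[CH:1](C)C.[Cl-:4]`. As drawn, from left to right, this step is a bimolecular alkylation of a sulfide by an alkyl halide to a sulfonium salt.

Now compare the two sides. Count the neighbours of S5: two on the left, three on the right, and the new one is C1. Count the neighbours of Cl4: one on the left, none on the right. So S5-C1 forms and C1-Cl4 breaks. The two neutral molecules on the left become a pair of ions on the right: S5 bears a formal positive charge, and Cl4 stands alone as chloride with a formal negative charge. Notice that the chlorine on the ring and Cl4 are different atoms in this story. The ring chlorine keeps its bond to the ring on both sides, and Cl4 is the atom that leaves. On the right, S5 holds three different carbon groups: the methyl group, the methylene with its ring, and the isopropyl group.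

Two conventions apply to everything that comes next. Barriers are counted from the complex of the two partners; unless something else is named they are given in electronic energy, in a conductor-like polarizable continuum model of acetonitrile, at B3LYP-D3(BJ)/ma-def2-SVP (with p functions on hydrogen); the geometries were optimised in that medium too. Charges are IAO charges and bond orders are Wiberg bond orders in the IAO basis.

Walk along the path now, and keep your eye on S5-C1 and C1-Cl4. 2% into the stretch of the path in which the bonds change, the electronic energy at B3LYP-D3(BJ)/ma-def2-SVP (with p functions on hydrogen) in a conductor-like polarizable continuum model of acetonitrile stands at 6.3 kcal/mol above the complex of the two partners; S5-C1 is 3.11 Å long (bond order 0.02), C1-Cl4 is 2.02 Å long (0.82).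

Where does the transition state lie? The transition state lies at 46% of the stretch of the path in which the bonds change. How high does the energy stand there? The calculation gives a 17.7 kcal/mol barrier in electronic energy above the complex of the two partners at B3LYP-D3(BJ)/ma-def2-SVP (with p functions on hydrogen) in a conductor-like polarizable continuum model of acetonitrile. Beside that number stands a 26.3 kcal/mol barrier in electronic energy above the complex of the two partners at ωB97M-V/def2-TZVP//B3LYP-D3(BJ)/ma-def2-SVP (with p functions on hydrogen) in a conductor-like polarizable continuum model of acetonitrile.

How far have the bond changes come at that point? Judged by how far the bond changes have come at the transition state, 48% on average (under 40% early, over 60% late), the transition state is central; the per cent of the stretch says where it lies on the way, which is another measure.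

Do the two bonds change together, or one after the other? Along the path S5-C1 lags behind C1-Cl4. Where is each of them half changed? C1-Cl4 is half changed at 36% of the stretch of the path in which the bonds change; S5-C1 is half changed at 60% of that stretch.

Now look again at S5-C1 and C1-Cl4. 74% into the stretch of the path in which the bonds change, the electronic energy at B3LYP-D3(BJ)/ma-def2-SVP (with p functions on hydrogen) in a conductor-like polarizable continuum model of acetonitrile stands at 12.5 kcal/mol above the complex of the two partners; S5-C1 is 2.34 Å long (bond order 0.61), C1-Cl4 is 2.86 Å long (0.09). At 74% of that stretch the path is not yet at its end: the energy there lies 19.8 kcal/mol above the minimum at the product end of the path. The calculation finds a reaction energy of -7.3 kcal/mol in electronic energy between the minima at the two ends of the path at B3LYP-D3(BJ)/ma-def2-SVP (with p functions on hydrogen) in a conductor-like polarizable continuum model of acetonitrile.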